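The bonds to be made and broken in `COc1ccc(C[S@H+:9][Si-:7](C)C)cc1>>COc1ccc(C[S:9][SiH:7](C)C)cc1` are Si7-H9, which forms, and S9-H9, which breaks. The step drawn here, read from left to right, is a shift of a hydrogen from sulfur to silicon in the Lewis adduct of a silylene with a single thiol molecule, the second half of the insertion into the S-H bond, computed in the gas phase. The reactant is one molecule, its two parts joined through the Si7-S9 bond. S9 has three neighbours: the methylene carbon of the benzyl group, H9 and Si7, and it is drawn with a formal positive charge. Si7 has three neighbours as well: two methyl groups and S9, and it is drawn with a formal negative charge. H9 is the one hydrogen on either reacting atom. The two formal charges stand on adjacent atoms and cancel, leaving the molecule neutral overall. The methylene carbon links S9 to a benzene ring, and that ring has a methoxy group at the para position, opposite the methylene. What is new in the product is the Si7-H9 bond: Si7 now bears the former H9, two methyl groups and S9, S9 bears the methylene carbon and Si7, and both formal charges are gone. Electronic energies in the gas phase, barriers from the reactant at its lowest located minimum; both levels on geometries from B3LYP-D3(BJ)/def2-SVP. At B3LYP-D3(BJ)/def2-SVP this step's barrier is 12.5 kcal/mol, at ωB97M-V/def2-TZVP 15.1 kcal/mol: a move by +2.6 kcal/mol. In its class, 141 steps computed alike, the same change comes to +3.7 kcal/mol in the median and to between +2.9 kcal/mol and +4.8 kcal/mol in eight of ten: this step lies under the lower end of that span. The class's median added to the barrier at B3LYP-D3(BJ)/def2-SVP estimates the barrier at ωB97M-V/def2-TZVP for a next step computed alike, 1.1 kcal/mol being the allowance: eight of ten or more of the steps counted came within the allowance. By themselves this step's two barriers differ by 2.6 kcal/mol; the median puts the sum at 16.2 kcal/mol, a distance of 1.1 kcal/mol: within the allowance; that allowance is the span's longer side from the median: a step can lie beyond the end nearer the median and within the allowance. This step is one of the 141 steps counted.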